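Which end of the ring does the aldehyde carbon bond to, and do the names endo and exo make a difference?

Start with the two molecules as drawn, `CO[c:4]1o[cH:5][cH:6][cH:3]1` and `COC(OC)[CH:7]=[O:2]`. In the ring, C4 carries a methoxy group and stands next to the ring oxygen. C5 stands on the other side of that oxygen and carries a hydrogen. C3 and C6 are the two inner carbons, and they are joined to each other. In the second molecule, C7 is the carbonyl carbon, doubly bonded to O2, and it carries a hydrogen and a dimethoxymethyl group.

Two bonds form, and they bridge C4 and C5 of the ring, which leaves a fork. In the meta orientation, drawn here as `CO[c:4]1o[cH:5][cH:6][cH:3]1.COC(OC)[CH:7]=[O:2]>>COC(OC)[C@@H:7]1[C@H:5]2O[C@:4](OC)([CH:3]=[CH:6]2)[O:2]1`, C5-C7 and C4-O2 form. In the ortho orientation, drawn as `CO[c:4]1o[cH:5][cH:6][cH:3]1.COC(OC)[CH:7]=[O:2]>>COC(OC)[C@@H:7]1[C@@:4]2(OC)O[C@H:5]([CH:6]=[CH:3]2)[O:2]1`, C4-C7 and C5-O2 form. In the same step, C3-C6 rises to a double bond and C7-O2 drops to a single bond. Each orientation goes by two names, endo and exo, and the drawn products of such a pair, `COC(OC)[C@H:7]1[O:2][C@@:4]2(OC)[CH:3]=[CH:6][C@@H:5]1O2` and `COC(OC)[C@@H:7]1[O:2][C@@:4]2(OC)[CH:3]=[CH:6][C@@H:5]1O2` for meta, differ at C7. That makes four paths. Three questions are open. Which orientation has the lower barrier? Does the endo or exo name separate the barriers? And what goes along with the barrier across the four paths?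

Now follow the new bonds to the transition state, where the reacting atoms form a ring of six atoms. Here the charges are IAO charges and the bond orders are of Wiberg's kind, in the IAO basis, at B3LYP-D3(BJ)/def2-SVP. Take the endo meta path, where C5-C7 stands at 65% of its change in bond order at the transition state of the endo meta path, and C4-O2 stands at 26% of its change in bond order. On the exo meta path, C5-C7 stands at 63% of its change in bond order at the transition state of the exo meta path, and C4-O2 stands at 24% of its change in bond order. Turn to the endo ortho path, where C4-C7 stands at 58% of its change in bond order at the transition state of the endo ortho path, and C5-O2 stands at 41% of its change in bond order. The exo ortho path has C4-C7 stands at 59% of its change in bond order at the transition state of the exo ortho path, and C5-O2 stands at 44% of its change in bond order. As for the position of the saddle points, the transition state is central in all four paths.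

Next come the heights of the four barriers, and the setting, unless another is named: electronic energy, ωB97M-V/def2-TZVP//B3LYP-D3(BJ)/def2-SVP, the gas phase, with a barrier measured from the separated molecules. In the calculation, in rising order of the barrier in electronic energy above the separated molecules at ωB97M-V/def2-TZVP//B3LYP-D3(BJ)/def2-SVP in the gas phase: the exo meta path, 10.6 kcal/mol, and the endo meta path, 10.7 kcal/mol, about the same; the endo ortho path, 21.1 kcal/mol, and the exo ortho path, 21.9 kcal/mol, about the same.

Look at the pair with the meta bonds, where the barrier in electronic energy above the separated molecules at ωB97M-V/def2-TZVP//B3LYP-D3(BJ)/def2-SVP in the gas phase of the endo meta path and that of the exo meta path lie 0.1 kcal/mol apart, which counts as about the same. The exo meta path and the endo meta path lie too close to name a winner. Across the fork, the barrier in electronic energy above the separated molecules at ωB97M-V/def2-TZVP//B3LYP-D3(BJ)/def2-SVP in the gas phase of the exo ortho path lies 11.3 kcal/mol above that of the exo meta path. The remaining comparison is this one: the barrier in electronic energy above the separated molecules at ωB97M-V/def2-TZVP//B3LYP-D3(BJ)/def2-SVP in the gas phase of the exo meta path lies 10.5 kcal/mol below that of the endo ortho path.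

What sets these transition states apart? Begin with the two meta paths and ask which new bond has come further. At the transition state of the endo meta path, C5-C7 is further along than C4-O2, and at the transition state of the exo meta path, C4-O2 is less advanced than C5-C7.

Then the charges. On the endo meta path, the ring carbons carry a charge of 0.48 e on C4 at the transition state of the endo meta path and a charge of 0.03 e on C5. On the endo ortho path, they carry a charge of 0.34 e on C4 at the transition state of the endo ortho path and a charge of 0.17 e on C5. The carbonyl atoms set all four paths side by side, and in rising order of the charge on C7 at the transition state: the exo ortho path, 0.07 e, and the endo ortho path, 0.09 e, about the same; the endo meta path, 0.13 e, and the exo meta path, 0.13 e, about the same.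

Does the charge on C7 go along with the barrier?

Among the four paths, in every pair that differs in both, the lower barrier in electronic energy above the separated molecules at ωB97M-V/def2-TZVP//B3LYP-D3(BJ)/def2-SVP in the gas phase goes with the more positive charge on C7 at the transition state.

Turning to O2, in rising order of the charge on O2 at the transition state: the endo meta path, -0.56 e, and the exo meta path, -0.56 e, about the same; the endo ortho path, -0.48 e, and the exo ortho path, -0.47 e, about the same.

Does the charge on O2 go along with the barrier?

Among the four paths, in every pair that differs in both, the lower barrier in electronic energy above the separated molecules at ωB97M-V/def2-TZVP//B3LYP-D3(BJ)/def2-SVP in the gas phase goes with the more negative charge on O2 at the transition state.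

Turning to the products, in rising order of the reaction energy in electronic energy between the separate, relaxed molecules of the two sides at ωB97M-V/def2-TZVP//B3LYP-D3(BJ)/def2-SVP in the gas phase: the exo meta path, -11.2 kcal/mol; the endo meta path, -10.0 kcal/mol; the endo ortho path, -3.6 kcal/mol, and the exo ortho path, -3.3 kcal/mol, about the same.

Does the reaction energy go along with the barrier?

Among the four paths, in every pair that differs in both, the lower barrier in electronic energy above the separated molecules at ωB97M-V/def2-TZVP//B3LYP-D3(BJ)/def2-SVP in the gas phase goes with the lower reaction energy between the separate, relaxed molecules of the two sides.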